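`N#C[C:1]1=[C:7](c2ccoc2)[C@@H:9]2O[C@H:4]1[CH:2]=[CH:5]2`

As drawn, the alkene carbon C1 carries a cyano group and its partner C7 a furan ring, attached through a ring carbon not adjacent to the ring oxygen: `N#C[C:1]1=[C:7](c2ccoc2)[C@@H:9]2O[C@H:4]1[CH:2]=[CH:5]2>>N#C[C:1]#[C:7]c1ccoc1.o1[cH:9][cH:5][cH:2][cH:4]1`. The step drawn here, read from left to right, is a retro-Diels-Alder loss of an alkyne from a 7-oxanorbornadiene to a furan. The reactant is a bicycle: a six-membered carbocycle spanned by a single oxygen bridge. C9 and C4 are the atoms joined by that bridge, and each also carries one hydrogen. C9 is bonded to C7 and C5, and C4 to C1 and C2. C2 and C5, each with one hydrogen, share the second carbon-carbon double bond of the reactant. On the product side stand two separate molecules. One is the alkyne, which carries both the cyano group and the furan ring of the reactant. The other is furan, whose ring holds the former bridging oxygen with C9, C5, C2 and C4. Two bonds break, C9-C7 and C4-C1, and no new bond joins atoms that were unconnected. C1-C7 rises to a triple bond. C9-C5 and C2-C4 each rise to a double bond, while C5-C2 drops to a single bond. Electronic energies in the gas phase are used throughout; the geometries come from B3LYP-D3(BJ)/def2-SVP and stay the same at both levels; reaction energies are differences between the separate, relaxed molecules of the two sides. This step's reaction energy reads 14.6 kcal/mol at B3LYP-D3(BJ)/def2-SVP and 11.1 kcal/mol at B3LYP-D3(BJ)/def2-TZVP: the reaction energy shifts by -3.5 kcal/mol. Among the 242 steps counted for this class, the shift has a median of -4.5 kcal/mol, eight of ten from -6.1 kcal/mol to -3.8 kcal/mol; this step, one of those counted, lies over that span. With a further step of this class in hand, the reaction energy at B3LYP-D3(BJ)/def2-TZVP is estimated as the one at B3LYP-D3(BJ)/def2-SVP less 4.5 kcal/mol, allowing 1.6 kcal/mol (how far the span above reaches from its median); the margin is on the shift between the two levels alone, not on how accurate either level is. For this step the rule yields 14.6 kcal/mol less 4.5 kcal/mol, that is 10.1 kcal/mol; at B3LYP-D3(BJ)/def2-TZVP the calculation gives 11.1 kcal/mol; the difference, 1.0 kcal/mol, is inside the margin; since the margin is the span's longer side, a step beyond the end nearer the median can still lie inside it. With the geometries unchanged, a better level, ωB97M-V/def2-TZVP, gives this step a reaction energy of +19.0 kcal/mol.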